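Which bonds change in the step `COC(OC)[C@@:1]1(C)[CH:6]=[CH:4][CH2:3]1>>COC(OC)/[C:1](C)=[CH:6]\[CH:4]=[CH2:3]`, and what barrier does the calculation give for it and allow for a next step of its class? C1 carries a methyl group and a dimethoxymethyl group, whose own carbon holds two methoxy groups and one hydrogen. C1 has no hydrogen and is the one stereocentre of the reactant as drawn. Its neighbours in the ring are C3, a methylene carbon, and C6, which bears one hydrogen. C4, also with one hydrogen, links C3 and C6, and C6-C4 is the double bond of the ring. These four carbons make up a four-membered ring, and the two methoxy groups stand outside it, one carbon away from C1. The step drawn here, read from left to right, is an electrocyclic ring opening of a cyclobutene. C1-C3 breaks, and this opens the ring between the carbon with the two substituents and the methylene carbon. C6-C4 drops to a single bond. C1-C6 rises to a double bond, and C4-C3 rises to a double bond. The bonds from C1 to the methyl group and to the dimethoxymethyl group stand on both sides of the arrow, and the methoxy groups take no part in any bond change. What is new in the product `[CH2:3]=[CH:4]/[CH:6]=[C:1](/C)C(OC)OC` is an open chain with two conjugated double bonds, C1-C6 and C4-C3, joined through C6-C4. The stereocentre at C1 is gone: C1 now bears its two groups on a doubly bonded carbon, and C3 is a terminal methylene carbon. Electronic energies in the gas phase, barriers from the reactant at its lowest located minimum; both levels on geometries from B3LYP-D3(BJ)/def2-SVP. -1.9 kcal/mol: by so much this step's barrier moves from B3LYP-D3(BJ)/def2-SVP, 32.9 kcal/mol, to B3LYP-D3(BJ)/def2-TZVP, 31.0 kcal/mol. That move has a median of -2.1 kcal/mol in its class (208 steps computed alike) and runs from -2.4 kcal/mol to -1.6 kcal/mol in eight of ten: this step lies inside that span. Add the class's median to a barrier at B3LYP-D3(BJ)/def2-SVP: in eight of ten or more of these steps the sum lay within 0.5 kcal/mol of the barrier at B3LYP-D3(BJ)/def2-TZVP; on a next step of the class allow for as much. Held against this step: the sum, 30.8 kcal/mol, lies 0.2 kcal/mol from the barrier at B3LYP-D3(BJ)/def2-TZVP, 31.0 kcal/mol: inside the allowance.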